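`CC(C)/[CH:1]=[S+:3]/[O-:9].c1csc([C:6]#[CH:7])c1>>CC(C)[C@@H:1]1[S:3][O:9][CH:7]=[C:6]1c1cccs1`

`Clc1ccc(/[CH:1]=[S+:3]/[O-:9])cc1.c1csc([C:6]#[CH:7])c1>>Clc1ccc([C@@H:1]2[S:3][O:9][CH:7]=[C:6]2c2cccs2)cc1`

The two reactions shown share their class: either one, taken from left to right as drawn, is a 1,3-dipolar cycloaddition of a sulfine (a thiocarbonyl oxide) to an alkyne.

The isopropyl member and the 4-chlorophenyl member share one partner on the left-hand side: a terminal alkyne, C6 triple-bonded to C7, with a thiophene ring attached at C6 through its carbon next to sulfur and a hydrogen on C7. The other partner on the left-hand side of each reaction is a sulfine, in which C1 is double-bonded to S3 and S3 carries O9, with a formal positive charge on S3 and a formal negative charge on O9. On the right-hand side of each reaction stands one neutral molecule with a ring of five atoms, running C1, S3, O9, C7, C6 and back to C1. The ring holds two bonds absent from the left-hand side: C1-C6 and O9-C7. C1-S3 drops to a single bond, C6-C7 is a double bond in the ring in place of the triple bond, and the formal charges on S3 and O9 are gone. No pair of atoms bonded on the left-hand side is separated on the right-hand side. The one group changed from member to member is the substituent on C1: isopropyl in the isopropyl member, 4-chlorophenyl in the 4-chlorophenyl member. On both sides it is bonded directly to C1, an atom whose bonds change, and on the right-hand side it stands outside the ring, on that ring carbon. The chlorine of the 4-chlorophenyl group stands on the benzene ring, at the position opposite the attachment to C1.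

The four reaction energies are electronic energies, computed at B3LYP-D3(BJ)/def2-SVP; in the solvent model no structure is relaxed again: reactants and products stand as optimised in the gas phase; a reaction energy is, for both members, the difference between the separate, relaxed molecules of the two sides, left-hand side subtracted from right-hand side; lower means more negative or less positive, and a lower member is named only where the two differ by more than 1.0 kcal/mol.

In the gas phase, -66.5 kcal/mol is computed as the reaction energy of the isopropyl member, -62.5 kcal/mol as that of the 4-chlorophenyl member: a difference of 4.0 kcal/mol, and the isopropyl member lies lower.

The isopropyl member's reaction energy in a conductor-like polarizable continuum model of toluene amounts to -64.0 kcal/mol, the 4-chlorophenyl member's to -60.3 kcal/mol; the difference comes to 3.7 kcal/mol, and the lower value belongs to the isopropyl member.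

Subtracting the isopropyl member's reaction energy from the 4-chlorophenyl member's gives the energy of a formal exchange: the 4-chlorophenyl member's reaction forwards, the isopropyl member's backwards.

Putting the conductor-like model of toluene in place of the gas phase shifts the isopropyl member's reaction energy by +2.5 kcal/mol and the 4-chlorophenyl member's by +2.2 kcal/mol; that takes the difference from +4.0 kcal/mol to +3.7 kcal/mol: a change of 0.3 kcal/mol.

For 566 pairs from 461 reactions of the class, a pair's difference changes by a median of 0.3 kcal/mol, against 2.5 kcal/mol for a reaction energy alone, both as sizes; in eight pairs out of ten the change is 0.5 kcal/mol or less; of 435 pairs with a lower member in the gas phase, that member is still the lower in the conductor-like model of toluene in 422, the other one in none, and the call is too close in 13; this pair is part of that count.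

Looking ahead to the next pair of this class, carry the difference in the gas phase over unchanged; eight times out of ten the difference in the conductor-like model of toluene lies within 0.5 kcal/mol of that; the lower member stays the lower in 422 of 435 pairs that can be ranked; one reaction energy alone shifts by 2.5 kcal/mol in the median, at least double the 0.3 kcal/mol of a difference; whether the continuum model is right in itself, these counts do not say.

For this pair the rule is off by 0.3 kcal/mol, a miss within the 0.5 kcal/mol that covers eight pairs in ten; the isopropyl member stays the lower member, in the gas phase and in the conductor-like model of toluene.

How often such an estimate holds was counted on some computed cases of the class; for further cases it may hold less often.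

Oxidised sulfur needs a larger basis than def2-SVP. With the geometries unchanged, a better level, ωB97M-V/def2-TZVP, gives gas-phase reaction energies of -53.2 kcal/mol for the isopropyl member and -52.5 kcal/mol for the 4-chlorophenyl member. By those values the two reaction energies are too close to rank. In toluene, by the same solvent shifts as above, they become -50.7 kcal/mol for the isopropyl member and -50.3 kcal/mol for the 4-chlorophenyl member, so there the two reaction energies are too close to rank.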